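Exam question: for the step `CCC(=O)[N-:6][N+:3](C)=[CH2:2].CS[C:4]#[CH:7]>>CCC(=O)[N:6]1[N:3](C)[CH2:2][C:4](SC)=[CH:7]1`, how far does the barrier differ from level to level of theory on one set of structures, and what does the reaction energy come to?

Two bonds have to be made, C2-C4 and N6-C7, and no bond breaks. The methylene carbon C2 of the reactant with the two nitrogens joins C4, the alkyne carbon that bears the methylthio group, while the anionic nitrogen N6, which carries the acyl group, joins the terminal alkyne carbon C7. C2-N3 drops to a single bond, and the triple bond C4-C7 ends as a double bond. The product holds a five-membered ring of N6, N3, C2, C4 and C7. The step drawn here, read from left to right, is a 1,3-dipolar cycloaddition of an azomethine imine to an alkyne.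

The saddle point and the minima on both sides were optimised at B3LYP-D3(BJ)/def2-SVP in gas phase; each other level is a single point on those structures. Two questions stand open. What does each other level do to the barrier of this step, and where does the barrier itself stand at each level? What follows is electronic energy at B3LYP-D3(BJ)/def2-SVP in the gas phase, with each barrier counted from the separated molecules, wherever nothing else is named.

Begin with the shifts. Leaving out the dispersion term and changing the basis set in one move leads to B3LYP/6-31G(d). Set against B3LYP-D3(BJ)/def2-SVP, B3LYP/6-31G(d)//B3LYP-D3(BJ)/def2-SVP raises the barrier, counted from the separated molecules, by 7.2 kcal/mol; both barriers are in electronic energy in the gas phase. For the dispersion term on its own, at B3LYP-D3(BJ)/def2-SVP, in electronic energy, the D3(BJ) dispersion term lowers the barrier, counted from the separated molecules, by 7.7 kcal/mol.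

The barriers themselves come next. Level after level on the same structures (the saddle point and the minima on both sides, from B3LYP-D3(BJ)/def2-SVP), the barrier in electronic energy above the separated molecules in the gas phase reads 5.3 kcal/mol at B3LYP-D3(BJ)/def2-SVP, 12.5 kcal/mol at B3LYP/6-31G(d) and 13.0 kcal/mol at B3LYP/def2-SVP.

Now the product side of the path. The step as drawn comes out with a reaction energy that comes to -66.4 kcal/mol between the separate, relaxed molecules of the two sides, in electronic energy at B3LYP-D3(BJ)/def2-SVP in the gas phase. Next stands a reaction energy that comes to -58.7 kcal/mol between the separate, relaxed molecules of the two sides, in electronic energy at B3LYP/6-31G(d)//B3LYP-D3(BJ)/def2-SVP in the gas phase. The remaining level brings a reaction energy that comes to -58.4 kcal/mol between the separate, relaxed molecules of the two sides, in electronic energy at B3LYP/def2-SVP//B3LYP-D3(BJ)/def2-SVP in the gas phase.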